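`[cH:8]1[cH:10][n:4][n:1][cH:5][n:11]1.COB(OC)/[CH:6]=[CH:9]/C>>COB(OC)[C@@H:6]1[C@H:5]2[N:1]=[N:4][C@H:10]([CH:8]=[N:11]2)[C@H:9]1C`

`[cH:8]1[cH:10][n:4][n:1][cH:5][n:11]1.CC(C)/[CH:6]=[CH:9]/C>>CC(C)[C@@H:6]1[C@H:5]2[N:1]=[N:4][C@H:10]([CH:8]=[N:11]2)[C@H:9]1C`

The pair shown is made of two reactions of a single class: each time, from left to right as drawn, a Diels-Alder reaction of an azine with an alkene or allene.

The one change between the dimethoxyboryl member and the isopropyl member is the group on C6: a dimethoxyboryl group in the former, an isopropyl group in the latter. On the left-hand side of each reaction stand two molecules: the same azine, a six-membered ring of N1, N4, N11, C5, C8 and C10, and an alkene whose C9-C6 double bond carries a methyl group at C9 and the varied group at C6. On the right-hand side stands one bicyclic molecule with C5 and C10 as bridgeheads, linked by three bridges of two atoms each: N1 and N4, N11 and C8, C6 and C9. Two bonds form, C10-C9 and C5-C6, and no bond between two atoms is lost. C9-C6 drops to a single bond, as do the ring bonds C10-N4, N1-C5, C8-C10 and C5-N11; N4-N1 and C8-N11 each rise to a double bond. The varied group is bonded directly to C6 on both sides, an atom whose bonds change: on the left-hand side it sits on a carbon of the double bond, on the right-hand side on a ring carbon of the new C5-C6 bond, next to C5.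

The structures of reactants and products were optimised once, in the gas phase, and both media use them; a reaction energy is, for both members, the difference between the separate, relaxed molecules of the two sides, left-hand side subtracted from right-hand side; which member has the lower, that is the more negative, reaction energy is said only for differences above 1.0 kcal/mol; neither the kind of energy nor the level changes: each number is an electronic reaction energy at B3LYP-D3(BJ)/def2-SVP. In the gas phase the reaction energy of the dimethoxyboryl member is -13.4 kcal/mol and that of the isopropyl member -15.1 kcal/mol, so that the isopropyl member lies 1.7 kcal/mol lower. Taken in a conductor-like polarizable continuum model of toluene, the reaction energy is -12.6 kcal/mol in the dimethoxyboryl member's case and -14.6 kcal/mol in the isopropyl member's; the two differ by 2.0 kcal/mol, with the isopropyl member the lower. Subtracting the dimethoxyboryl member's reaction energy from the isopropyl member's gives the energy of a formal exchange: the isopropyl member's reaction forwards, the dimethoxyboryl member's backwards. On going from the gas phase to the conductor-like model of toluene the reaction energy of the dimethoxyboryl member shifts by +0.8 kcal/mol, the one of the isopropyl member by +0.5 kcal/mol; that takes the difference from -1.7 kcal/mol to -2.0 kcal/mol: a change of 0.3 kcal/mol. For 319 counted pairs from 277 reactions of the class, the median shift of a reaction energy is 0.9 kcal/mol in size, the median change of a difference 0.4 kcal/mol; eight in ten differences change by 0.7 kcal/mol or less; 233 pairs can be ranked in the gas phase, and in the conductor-like model of toluene the ranking is unchanged in 217, reversed in none and lost, as too close, in 16; the pairs counted for the class include this pair. In the case of one more pair from this class, estimate the difference in the conductor-like model of toluene by the one in the gas phase; eight times out of ten the two lie within 0.7 kcal/mol; of the 233 ranked pairs the ranking survives in 217; single reaction energies are shifted at least twice as much, 0.9 kcal/mol against 0.4 kcal/mol in the median; what is measured is the change of medium, not the error of the continuum model. Carried over unchanged, this pair's difference would be off by 0.3 kcal/mol, within the 0.7 kcal/mol allowed; in the gas phase as in the conductor-like model of toluene, the lower reaction energy belongs to the isopropyl member.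

How often such an estimate holds was counted on some computed cases of the class; for further cases it may hold less often.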